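`CC(C)[C:1](C)=[C:5]=O.C[CH:4]=[O:3]>>CC(C)[C@@:1]1(C)[C:5](=O)[O:3][C@@H:4]1C`

`CC(C)[C:1](C)=[C:5]=O.FC(F)(F)[CH:4]=[O:3]>>CC(C)[C@:1]1(C)[C:5](=O)[O:3][C@H:4]1C(F)(F)F`

Taken from left to right as drawn, the one reaction is a [2+2] cycloaddition of a ketene with a carbonyl compound to a beta-lactone and so is the other.

The single change between the two drawings is the group on C4: a methyl group in the methyl member, a trifluoromethyl group in the trifluoromethyl member. The left-hand side of each reaction holds two separate molecules. One is the ketene, alike in both: C1 carries a methyl group and an isopropyl group and is double-bonded to C5, which is double-bonded to its oxygen. The other is an aldehyde, with a double bond between C4 and O3 and one hydrogen on C4: acetaldehyde in the methyl member, trifluoroacetaldehyde in the trifluoromethyl member. The right-hand side of each reaction is one molecule, a beta-lactone, whose four-membered ring runs C1, C5, O3, C4 and back to C1. C1-C4 is a new bond there, and C5-O3 is a new bond there. C1-C5 drops to a single bond, and C4-O3 drops to a single bond. The changed group stands directly on C4, an atom whose bonds change: on the left-hand side on the aldehyde carbon, on the right-hand side on the ring carbon bonded to C1 and O3.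

The four numbers rest on the structures optimised in the gas phase; the level B3LYP-D3(BJ)/def2-SVP and electronic energy are common to the four reaction energies; lower means further towards the negative; at 1.0 kcal/mol or less apart, two reaction energies are too close to call; right-hand side less left-hand side, taken between the separate, relaxed molecules of the two sides: that is either member's reaction energy.

In the gas phase the reaction energy of the methyl member is -34.8 kcal/mol and that of the trifluoromethyl member -42.4 kcal/mol; the trifluoromethyl member's reaction energy is the lower of the two, by 7.6 kcal/mol.

The methyl member has a reaction energy of -34.9 kcal/mol in a conductor-like polarizable continuum model of toluene, the trifluoromethyl member one of -42.6 kcal/mol, so that the trifluoromethyl member lies 7.7 kcal/mol lower.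

Run the trifluoromethyl member's reaction forwards and the methyl member's backwards, on paper: the energy of that exchange is the trifluoromethyl member's reaction energy less the methyl member's.

The step from the gas phase to the conductor-like model of toluene changes the reaction energy of the methyl member by -0.1 kcal/mol and that of the trifluoromethyl member by -0.2 kcal/mol; that takes the difference from -7.6 kcal/mol to -7.7 kcal/mol: a change of 0.1 kcal/mol.

In this class, where 461 pairs of 357 reactions are counted, one reaction energy shifts by 0.2 kcal/mol and a pair's difference by 0.2 kcal/mol (median sizes); in eight pairs out of ten the difference changes by 0.4 kcal/mol at most; of 393 pairs with a lower member in the gas phase, that member is still the lower in the conductor-like model of toluene in 387, the other one in none, and the call is too close in 6; this pair is part of that count.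

For one more pair from the class, the difference in the gas phase is kept as the estimate in the conductor-like model of toluene, with 0.4 kcal/mol either way covering eight cases out of ten; the lower member stays the lower in 387 of 393 pairs that can be ranked; single reaction energies are shifted no more than differences in this class: 0.2 kcal/mol against 0.2 kcal/mol in the median; what is measured is the change of medium, not the error of the continuum model.

This pair: a change of 0.1 kcal/mol in the difference, within the 0.4 kcal/mol that covers eight pairs in ten; the ranking is the same both times: the trifluoromethyl member lies lower in the gas phase and in the conductor-like model of toluene.

How often such an estimate holds was counted on some computed cases of the class; for further cases it may hold less often.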